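The forecaster could see the drawn structures and the bonds that change, along with the level and the medium. It could see no number of the calculation: no energy, no length, no bond order. The step as drawn is `CCOC1=[CH:8][C@:6]2(C)[N:9]=[N:3][C@H:4]1[N:7]=[N:1]2>>CCOc1[cH:4][n:3][n:9][c:6](C)[cH:8]1.[N:7]#[N:1]`. The step drawn here, read from left to right, is a retro-Diels-Alder loss of dinitrogen from the bicyclic adduct of an azine and an alkyne.

What can be read off the drawing? The reactant `CCOC1=[CH:8][C@:6]2(C)[N:9]=[N:3][C@H:4]1[N:7]=[N:1]2` has two bridgehead atoms, C6 and C4. C6 carries a methyl group and C4 a hydrogen. Three bridges link them, each of two atoms drawn with a double bond: N1 and N7, N9 and N3, and C8 with the carbon that bears the ethoxy group. The bonds that break are C6-N1 and N7-C4. N1 and N7 leave as `N#N`, and the remaining atoms stay together as the ring of `CCOc1cnnc(C)c1`.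

Where on the path should the transition state lie? The forecaster judged the driving force to be very large. A bicyclic framework with a weak azo linkage would give way to a six-membered heterocycle and dinitrogen. With so large a slope the transition state should be early. The two breaking bonds should be stretched only moderately at that point.

Which of the two bonds should stretch more? The forecaster reasoned that the methyl group on the quaternary C6 would stabilize radical or cationic character at that carbon. It concluded that this would weaken C6-N1. C6-N1 should therefore be the longer of the two at the transition state, and N7-C4 should stay somewhat shorter.

How high should the climb be? The forecaster expected a low barrier for the loss of dinitrogen with the gain of the new ring. It reasoned that the ethoxy group would feed electron density into the alkene and would lower the barrier a little further.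

Now the calculation, one question at a time. How far does C6-N1 stretch? The calculation has C6-N1 measuring 1.53 Å at the reactant end of the path, and then C6-N1 measuring 1.69 Å at the transition state. The forecast of 2.10 Å for C6-N1 is 0.41 Å longer than the calculated value.

And N7-C4? The optimised structures show N7-C4 measuring 1.52 Å at the reactant end of the path, and then N7-C4 measuring 1.67 Å at the transition state. The forecast of 2.00 Å for N7-C4 is 0.33 Å longer than the calculated value.

How far along the path does the transition state stand? Bond orders are Wiberg bond orders in the IAO basis and charges are IAO charges, at B3LYP-D3(BJ)/def2-SVP. The breaking bonds stand at a bond order of 0.70 for C6-N1 at the transition state and a bond order of 0.73 for N7-C4. The ring that stays has a bond order of 1.02 for C6-N9, a bond order of 1.07 for C6-C8 and a bond order of 1.05 for C4-N3. The link between the two departing nitrogens shows a bond order of 2.19 for N1-N7, and the ring's own nitrogen pair shows a bond order of 1.82 for N3-N9. C6-N1 stands at 23% of its change in bond order, and N7-C4 stands at 21% of its change in bond order. The two breaking bonds have made 22% of their change in bond order on average. The blind forecast that the transition state would be early holds: the saddle point is early.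

What is the shape of the path? The path has a single stage. Do the two breaking bonds move as one along that path? Along the path C6-N1 and N7-C4 change together, with a synchronicity of 0.96 at the transition state.

How high is the climb, then? The level is PBE0-D3(BJ)/def2-TZVP//B3LYP-D3(BJ)/def2-SVP in the gas phase and the energies are given in electronic energy, unless something else is named; a barrier is counted from the reactant at its lowest located minimum. For the loss of dinitrogen from `CCOC1=C[C@]2(C)N=N[C@H]1N=N2`, the calculation arrives at a barrier in electronic energy above the reactant at its lowest located minimum at PBE0-D3(BJ)/def2-TZVP//B3LYP-D3(BJ)/def2-SVP in the gas phase that comes to 3.2 kcal/mol. The blind forecast of 22.0 kcal/mol for the barrier in electronic energy above the reactant at its lowest located minimum at PBE0-D3(BJ)/def2-TZVP//B3LYP-D3(BJ)/def2-SVP in the gas phase lies 18.8 kcal/mol over the calculated value.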